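The bonds to be made and broken can be read from the drawing, label by label: `CC(=O)[N-:3]/[N+:9](C)=[N:1]/C.CO/[CH:6]=[CH:4]/C>>CO[C@H:6]1[N:3](C(C)=O)[N:9](C)[N:1](C)[C@@H:4]1C`. The step drawn here, read from left to right, is a 1,3-dipolar cycloaddition of an azimine to an alkene.

Two bonds have to be made: N1-C4 and N3-C6. Each joins an end nitrogen of the azimine to a carbon of the alkene. No pair of atoms comes apart completely. N1-N9 drops to a single bond, and C4-C6 drops to a single bond. N9-N3 is drawn as a single bond on both sides of the arrow.

The azimine is a chain of three nitrogens. N3, at one end, carries the acetyl group and a formal negative charge. N9, in the middle, carries a methyl group and a formal positive charge, and it is joined to N1 by the double bond. N1, at the other end, carries a methyl group of its own.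

The alkene is drawn trans, with one hydrogen on each of its two carbons. C6 also carries the methoxy group through its oxygen, and C4 carries a methyl group. The pairing as drawn puts the acetyl-bearing nitrogen N3 on the methoxy-bearing carbon C6, and the methyl-bearing nitrogen N1 on the methyl-bearing carbon C4.

What is new in the product is a saturated ring of five atoms, three nitrogens in a row and two carbons, with no formal charges left. C6 now bears N3 and C4 now bears N1, and both carbons are stereocentres as drawn.

Counted from the separated molecules: electronic energies, gas phase, geometries from B3LYP-D3(BJ)/def2-SVP throughout. The path computed for this step runs through the endo saddle point, though the exo one is lower in energy. Endo and exo go by the alkene's methyl group here, and not by its ether group. Between B3LYP-D3(BJ)/def2-SVP and B3LYP-D3(BJ)/def2-TZVP this step's barrier moves by +6.8 kcal/mol: from 5.5 kcal/mol to 12.3 kcal/mol. The 154 steps of its class computed alike show +6.4 kcal/mol in the median for that change, eight of ten between +4.5 kcal/mol and +7.8 kcal/mol: this step lies inside that span. What to allow for on a next step of this class computed alike: 1.9 kcal/mol around the barrier at B3LYP-D3(BJ)/def2-SVP with the class's median added, as in eight of ten or more of these steps. For this step the sum is 11.9 kcal/mol and the barrier at B3LYP-D3(BJ)/def2-TZVP 12.3 kcal/mol: 0.4 kcal/mol apart, within the allowance.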